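`C[Si](C)(C)[C:7]1=[C:9](C)[CH2:3][N:6]=[N:2][CH2:1]1`

Read the groups off the drawing, on and next to the reacting atoms: a trimethylsilyl group on C7 and a methyl group on C9, in the reaction `C[Si](C)(C)[C:7]1=[C:9](C)[CH2:3][N:6]=[N:2][CH2:1]1>>C[Si](C)(C)[C:7]([C:9](C)=[CH2:3])=[CH2:1].[N:2]#[N:6]`. The step drawn here, read from left to right, is a retro-Diels-Alder loss of dinitrogen from a 3,6-dihydropyridazine to a diene. What is the molecule on the left? The reactant `C[Si](C)(C)[C:7]1=[C:9](C)[CH2:3][N:6]=[N:2][CH2:1]1` is a six-membered ring with two nitrogens side by side, N2 and N6, joined by a double bond. What flanks them? Each nitrogen has a methylene carbon as its ring neighbour: C1 on N2, C3 on N6. C1 is bonded to C7 and C3 to C9, and C7-C9 is the double bond of the carbon part of the ring. And on the right? You find two molecules: the open-chain diene `C[Si](C)(C)[C:7]([C:9](C)=[CH2:3])=[CH2:1]`, with a methylene end at C1 and another at C3, and dinitrogen `[N:2]#[N:6]`. Which bonds are gone? C1-N2 breaks and C3-N6 breaks, and no bond joins the two product molecules. What is new on the product side? C1-C7 rises to a double bond, and so does C9-C3. C7-C9 drops to a single bond. N6-N2 rises to a triple bond.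

Reaction energies are differences between the separate, relaxed molecules of the two sides; the comparison is of electronic energies in the gas phase; both levels are run on one set of geometries, from B3LYP-D3(BJ)/def2-SVP. From B3LYP-D3(BJ)/def2-SVP to ωB97M-V/def2-TZVP this step's reaction energy goes from -27.3 kcal/mol to -33.5 kcal/mol; that is a shift of -6.2 kcal/mol. In this class, with 345 steps counted, the median shift is -5.0 kcal/mol and eight of ten fall between -6.5 kcal/mol and -3.4 kcal/mol; this step is among those counted and lies inside that span. On a further step of the class, the estimate of the reaction energy at ωB97M-V/def2-TZVP is the value at B3LYP-D3(BJ)/def2-SVP less 5.0 kcal/mol; the margin is 1.6 kcal/mol (how far the span above reaches from its median); it is the shift's spread that the margin measures: how near either level comes to the true value is another matter. Worked on this step, -27.3 kcal/mol less 5.0 kcal/mol makes -32.3 kcal/mol; the value computed at ωB97M-V/def2-TZVP is -33.5 kcal/mol; 1.2 kcal/mol apart, inside the margin.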